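Exam question: for the step `CS(=O)(=O)[C:7]([CH:9]=[CH2:2])=[CH2:8].C[C:4](C)=[CH:5][N+](=O)[O-]>>CS(=O)(=O)[C:7]1=[CH:9][CH2:2][C@H:5]([N+](=O)[O-])[C:4](C)(C)[CH2:8]1`, what barrier does each level of theory give on one set of optimised structures, and how far does each value lie from that of the level that supplied those structures?

Two bonds have to be made, C2-C5 and C8-C4, and none of the drawn bonds breaks. C2-C9 drops to a single bond, as do C7-C8 and C5-C4, and C9-C7 rises to a double bond. The step drawn here, read from left to right, is a Diels-Alder reaction. C7 bears the methylsulfonyl group, C5 bears the nitro group and C4 bears two methyl groups. In the product these atoms stand in a six-membered ring with C2, C8 and C9, and the one carbon-carbon double bond of that ring is C9-C7.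

The saddle point between the two sides is endo, and its reacting atoms form a ring of six atoms. The saddle point and the minima on both sides were optimised at B3LYP-D3(BJ)/def2-SVP, and every other level in this answer is a single point on those geometries. Three questions stay open. How high is the barrier at each level? What reaction energy does each level give? How far does each barrier lie from the value at the level of the geometries?

For what comes next, the setting, unless another is named: electronic energy, B3LYP-D3(BJ)/def2-SVP, the gas phase, with a barrier measured from the separated molecules. The calculation gives a 12.2 kcal/mol barrier above the separated molecules, in electronic energy at B3LYP-D3(BJ)/def2-SVP in the gas phase for this saddle point. With the dispersion term left off, the same basis set yields a 25.5 kcal/mol barrier above the separated molecules, in electronic energy at B3LYP/def2-SVP//B3LYP-D3(BJ)/def2-SVP in the gas phase. With the functional of the optimisation held and the basis set exchanged, the same geometries yield a 12.4 kcal/mol barrier above the separated molecules, in electronic energy at B3LYP-D3(BJ)/6-31G(d)//B3LYP-D3(BJ)/def2-SVP in the gas phase. A further exchange of basis set brings a 16.9 kcal/mol barrier above the separated molecules, in electronic energy at B3LYP-D3(BJ)/def2-TZVP//B3LYP-D3(BJ)/def2-SVP in the gas phase. The other functional stands first at a 16.0 kcal/mol barrier above the separated molecules, in electronic energy at M06-2X/6-311+G(d,p)//B3LYP-D3(BJ)/def2-SVP in the gas phase. Its second basis set yields an 18.7 kcal/mol barrier above the separated molecules, in electronic energy at M06-2X/def2-TZVP//B3LYP-D3(BJ)/def2-SVP in the gas phase.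

Now the balance between the two sides, in the same order. On those geometries the opening figure is a -49.6 kcal/mol reaction energy between the separate, relaxed molecules of the two sides, in electronic energy at B3LYP-D3(BJ)/def2-SVP in the gas phase. With the dispersion term left off, the figure is a -38.9 kcal/mol reaction energy between the separate, relaxed molecules of the two sides, in electronic energy at B3LYP/def2-SVP//B3LYP-D3(BJ)/def2-SVP in the gas phase. The first exchange of basis set brings a -49.0 kcal/mol reaction energy between the separate, relaxed molecules of the two sides, in electronic energy at B3LYP-D3(BJ)/6-31G(d)//B3LYP-D3(BJ)/def2-SVP in the gas phase. The next exchange brings a -41.9 kcal/mol reaction energy between the separate, relaxed molecules of the two sides, in electronic energy at B3LYP-D3(BJ)/def2-TZVP//B3LYP-D3(BJ)/def2-SVP in the gas phase. The other functional has a -52.9 kcal/mol reaction energy between the separate, relaxed molecules of the two sides, in electronic energy at M06-2X/6-311+G(d,p)//B3LYP-D3(BJ)/def2-SVP in the gas phase. Its second basis set has a -49.6 kcal/mol reaction energy between the separate, relaxed molecules of the two sides, in electronic energy at M06-2X/def2-TZVP//B3LYP-D3(BJ)/def2-SVP in the gas phase.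

Each barrier can now be set against the level of the geometries. For the level with the dispersion term left off, in electronic energy in the gas phase, the change from B3LYP-D3(BJ)/def2-SVP to B3LYP/def2-SVP//B3LYP-D3(BJ)/def2-SVP raises the barrier, counted from the separated molecules, by 13.3 kcal/mol. For the first exchange of basis set, in electronic energy in the gas phase, the change from B3LYP-D3(BJ)/def2-SVP to B3LYP-D3(BJ)/6-31G(d)//B3LYP-D3(BJ)/def2-SVP moves the barrier, counted from the separated molecules, by 0.2 kcal/mol: the two values count as about the same. For the next exchange, in electronic energy in the gas phase, the change from B3LYP-D3(BJ)/def2-SVP to B3LYP-D3(BJ)/def2-TZVP//B3LYP-D3(BJ)/def2-SVP raises the barrier, counted from the separated molecules, by 4.7 kcal/mol. For the other functional, in electronic energy in the gas phase, the change from B3LYP-D3(BJ)/def2-SVP to M06-2X/6-311+G(d,p)//B3LYP-D3(BJ)/def2-SVP raises the barrier, counted from the separated molecules, by 3.8 kcal/mol. For its second basis set, in electronic energy in the gas phase, the change from B3LYP-D3(BJ)/def2-SVP to M06-2X/def2-TZVP//B3LYP-D3(BJ)/def2-SVP raises the barrier, counted from the separated molecules, by 6.5 kcal/mol.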